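On seeing `C/[CH:3]=[N:5]/[CH:7](C)[C:8](=O)O` set against `C[C-:3]=[N+:5]=[CH:7]C` and `O=[CH:8]O`, the forecaster thought of a fragmentation done in a single act. What do the drawings themselves require? H3 sits on the imine carbon C3 in the reactant and on the carboxyl carbon C8 in the product. C3-H3 breaks, C8-H3 forms, and C7-C8 breaks, so the acid group departs with a hydrogen that it did not own. What remains carries a formal negative charge on C3 and a formal positive charge on N5.

How would the hydrogen get across? The forecaster pictured a small cyclic array of H3, C3, N5, C7 and C8. It reasoned that such an array would be cramped for a hydrogen transfer, so the hydrogen would have to travel along a bent route. The forecaster argued that the barrier should pay for this.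

What of the product side? The forecaster judged the charge-separated fragment to be costly in the absence of any surrounding medium. It thought that the methyl groups on C3 and C7 would help only slightly. The forecaster reasoned that the departing acid would be a poor sink for the energy. It concluded that products so costly should place the saddle point close to them. It therefore expected C7-C8 to be largely broken there, and it expected C3-H3 to be clearly stretched. With no acid or base at hand to assist, the forecaster expected a barrier above that of a roomier fragmentation of the same family.

Each of these points needs its own number. What has to be known about the geometry is where each breaking bond begins and where it stands at the top of the path. The optimised reactant has C3-H3 at 1.11 Å at the reactant end of the path, and the saddle point has C3-H3 at 1.57 Å at the transition state. The forecast of 1.50 Å for C3-H3 was 0.07 Å too short, which counts as a hit. The carbon-carbon bond begins with C7-C8 at 1.54 Å at the reactant end of the path and reaches C7-C8 at 2.17 Å at the transition state. On this second distance, the forecast of 2.20 Å for C7-C8 was 0.03 Å too long, which counts as a hit.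

Where is the hydrogen between its two carbons? The new bond appears as C8-H3 at 1.28 Å, against C8-H3 at 1.12 Å at the product end of the path. In the computed geometry, C3-H3 at the transition state, 1.57 Å, is longer than C8-H3, 1.28 Å.

Is this stationary point really a saddle, and what moves in it? The frequency analysis returns a single imaginary frequency of 853i cm-1. Within that mode, C3-H3 makes up 48% of the stretching of the three forming and breaking bonds in the imaginary mode, and C8-H3 makes up 46% of the stretching of the three forming and breaking bonds in the imaginary mode. For the remaining bond, C7-C8 makes up 6% of the stretching of the three forming and breaking bonds in the imaginary mode.

Lengths alone do not say how much bonding is left, and a definition is needed here: bond orders are Wiberg bond orders in the IAO basis and charges are IAO charges, at B3LYP-D3(BJ)/def2-SVP. By that measure the calculation finds a bond order of 0.60 for C8-H3 at the transition state and a bond order of 0.32 for C3-H3. For the two breaking bonds, the bond order of C3-H3 at the transition state, 0.32, and that of C7-C8, 0.34, are about the same. The bond between C7 and N5 shows a bond order of 1.30 for C7-N5 at the transition state. How far has each bond come on its own scale? C8-H3 has covered 67% of the way to its product bond order, and C3-H3 has covered 66% of the way to its product bond order. C7-C8 has covered 63% of the way to its product bond order. Over the set, the three forming and breaking bonds have made 65% of their change in bond order on average. As to the course of the path, the path runs in one stage. As to where the saddle point lies along it, the blind forecast that the transition state would be late holds: this is a late transition state.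

That leaves the energies, and a convention must come before any of them: energies are given in electronic energy at ωB97M-V/def2-TZVP//B3LYP-D3(BJ)/def2-SVP in the gas phase, unless something else is named, and a barrier is counted from the minimum at the reactant end of the path. How costly are the products? The two ends of the path are separated by a reaction energy of 50.4 kcal/mol in electronic energy between the minima at the two ends of the path at ωB97M-V/def2-TZVP//B3LYP-D3(BJ)/def2-SVP in the gas phase. How high is the top? The climb from the reactant is a barrier in electronic energy above the minimum at the reactant end of the path at ωB97M-V/def2-TZVP//B3LYP-D3(BJ)/def2-SVP in the gas phase that comes to 79.9 kcal/mol. Against that figure, the blind forecast of 62.0 kcal/mol for the barrier in electronic energy above the minimum at the reactant end of the path at ωB97M-V/def2-TZVP//B3LYP-D3(BJ)/def2-SVP in the gas phase was 17.9 kcal/mol too low.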